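I start from the drawn reaction, `C[CH:4]=[N+:9]=[N-:6].CC(=O)c1ccc(C[C:8]#[CH:5])cc1>>CC(=O)c1ccc(C[C:8]2=[CH:5][N:6]=[N:9][C@H:4]2C)cc1`, and from the bonds it asks for: C4-C8 forms and N6-C5 forms. No bond is drawn as breaking. C4 is the diazo carbon and carries the methyl group. N9 is the central nitrogen of the diazo group and N6 its terminal nitrogen. C8 is the inner alkyne carbon, joined through a methylene group to the benzene ring with its acetyl group. C5 is the terminal alkyne carbon and keeps its hydrogen. C4-N9 is drawn double on the left and single on the right: it drops to a single bond. C8-C5 is drawn triple on the left and double on the right: it drops to a double bond. In the product, C4, N9, N6, C5 and C8 make up a ring of five atoms, and C4 is a stereocentre.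

The step drawn here, read from left to right, is a 1,3-dipolar cycloaddition of a diazo compound to an alkyne.

In the calculation the reacting atoms form a ring of five atoms at the saddle point. I want the height of that saddle point. How far does the number differ from level to level? Which way does each shift go? And what does the reaction energy come to at each level?

I fix the terms now. Here the level is B3LYP-D3(BJ)/def2-SVP in the gas phase, energies are told in electronic energy and a barrier is measured from the complex of the two partners, save where something else is named. The saddle point and the minima on both sides were optimised at B3LYP-D3(BJ)/def2-SVP, and every other level is a single point on those structures.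

I take the shifts one level at a time, and I begin with the name that stands nearest the geometry's own. Set against B3LYP-D3(BJ)/def2-SVP, B3LYP/6-31G(d)//B3LYP-D3(BJ)/def2-SVP moves the barrier, counted from the complex of the two partners, by 0.7 kcal/mol: the two values count as about the same; both barriers are in electronic energy in the gas phase. Now I turn to a new name. Set against B3LYP-D3(BJ)/def2-SVP, M06-2X/6-311+G(d,p)//B3LYP-D3(BJ)/def2-SVP raises the barrier, counted from the complex of the two partners, by 2.6 kcal/mol; both barriers are in electronic energy in the gas phase. I move on to the next name. Set against B3LYP-D3(BJ)/def2-SVP, ωB97M-V/def2-TZVP//B3LYP-D3(BJ)/def2-SVP raises the barrier, counted from the complex of the two partners, by 2.2 kcal/mol; both barriers are in electronic energy in the gas phase. Two levels remain, one name on two basis sets. Set against B3LYP-D3(BJ)/def2-SVP, ωB97X-D/6-311+G(d,p)//B3LYP-D3(BJ)/def2-SVP raises the barrier, counted from the complex of the two partners, by 3.1 kcal/mol; both barriers are in electronic energy in the gas phase. I keep that name and change the basis set. Set against B3LYP-D3(BJ)/def2-SVP, ωB97X-D/def2-TZVP//B3LYP-D3(BJ)/def2-SVP raises the barrier, counted from the complex of the two partners, by 4.1 kcal/mol; both barriers are in electronic energy in the gas phase.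

Now I write down the barriers themselves, in the same order of levels. The barrier in electronic energy above the complex of the two partners in the gas phase, always with the saddle point and the minima on both sides as optimised at B3LYP-D3(BJ)/def2-SVP, comes to 17.1 kcal/mol at B3LYP-D3(BJ)/def2-SVP, 16.4 kcal/mol at B3LYP/6-31G(d), 19.7 kcal/mol at M06-2X/6-311+G(d,p), 19.3 kcal/mol at ωB97M-V/def2-TZVP, 20.2 kcal/mol at ωB97X-D/6-311+G(d,p) and 21.2 kcal/mol at ωB97X-D/def2-TZVP.

I still owe the energy from one end of the path to the other. For the geometry's own level I note a reaction energy of -50.2 kcal/mol in electronic energy between the minima at the two ends of the path at B3LYP-D3(BJ)/def2-SVP in the gas phase. Next I write down a reaction energy of -54.5 kcal/mol in electronic energy between the minima at the two ends of the path at B3LYP/6-31G(d)//B3LYP-D3(BJ)/def2-SVP in the gas phase. Then comes a reaction energy of -50.6 kcal/mol in electronic energy between the minima at the two ends of the path at M06-2X/6-311+G(d,p)//B3LYP-D3(BJ)/def2-SVP in the gas phase. The following entry is a reaction energy of -54.0 kcal/mol in electronic energy between the minima at the two ends of the path at ωB97M-V/def2-TZVP//B3LYP-D3(BJ)/def2-SVP in the gas phase. I close the row with a reaction energy of -54.0 kcal/mol in electronic energy between the minima at the two ends of the path at ωB97X-D/6-311+G(d,p)//B3LYP-D3(BJ)/def2-SVP in the gas phase and a reaction energy of -53.0 kcal/mol in electronic energy between the minima at the two ends of the path at ωB97X-D/def2-TZVP//B3LYP-D3(BJ)/def2-SVP in the gas phase.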